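The forecaster had before it the drawn structures, the list of bonds that change, the level of theory and the medium, and it had no number from the calculation. The reactant is `C=CCOc1cccc(C)c1`, with labels `C[c:7]1[cH:13][cH:10][cH:11][c:9]([O:4][CH2:2][CH:12]=[CH2:3])[cH:6]1`, and the product is `[CH2:2]=[CH:12][CH2:3][C@@H:11]1[CH:10]=[CH:13][C:7](C)=[CH:6][C:9]1=[O:4]`. In the reactant the oxygen O4 links the ring carbon C9 to the allyl chain made of C2, C12 and C3. C11 is a ring neighbour of C9, and the methyl group stands on C7, across the ring from C11. In the step the bond O4-C2 breaks and the bond C11-C3 forms. The six atoms O4, C2, C12, C3, C11 and C9 make up the ring of reacting atoms, and its shape at the transition state is a chair. In the product the allyl double bond has shifted from C12-C3 to C2-C12; C9-O4 is drawn as a double bond and C11 carries four single bonds, so the ring is drawn there as a dienone.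

On the barrier, the forecaster reasoned that giving up the benzene ring's special stabilization should make the product less stable than the ether. It expected this to raise the barrier above that of a plain allyl vinyl ether. The forecaster thought that the methyl group might help a little, and it judged that this help would be small because the group is remote and only weakly donating.

On the geometry, the forecaster expected the two changing bonds to be unequally advanced. The carbon-oxygen bond was expected to stretch only moderately. The new carbon-carbon contact should still be long, the forecaster argued, because the ring carbon would be reluctant to leave the delocalized ring. On the position of the saddle point, the forecaster held that both partial bond orders would be intermediate, so it guessed a central transition state.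

Now the calculation. The saddle point has a single imaginary frequency of 390i cm-1, and the path runs in one stage. The distances the calculation gives are 2.21 Å for C11-C3 and 2.11 Å for O4-C2 at the transition state. For reference, the breaking bond starts from an O4-C2 distance of 1.42 Å at the reactant end of the path, and the forming bond ends at a C11-C3 distance of 1.56 Å at the product end of the path. In the imaginary mode the two bonds can be weighed against each other: of the stretching of the two forming and breaking bonds in the imaginary mode, C11-C3 makes up 50%.

How far has each bond changed? A convention is needed here: by bond order is meant the Wiberg bond order in the IAO basis, by charge the IAO charge, at B3LYP-D3(BJ)/def2-SVP. The calculation gives a bond order of 0.37 for C11-C3 at the transition state and a bond order of 0.30 for O4-C2. In terms of progress, C11-C3 has made 39% of its change in bond order, while O4-C2 has made 68% of its change in bond order. Averaged, the two forming and breaking bonds have made 54% of their change in bond order on average. As for the sequence, along the path O4-C2 changes before C11-C3. On the oxygen the calculation gives -0.33 e on O4 at the reactant end of the path and then -0.45 e on O4 at the transition state.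

The energies need their convention as well: the level is ωB97M-V/def2-TZVP//B3LYP-D3(BJ)/def2-SVP in the gas phase and the energies are given in electronic energy, unless something else is named; a barrier is counted from the reactant at its lowest located minimum. The calculation gives a 39.9 kcal/mol barrier in electronic energy above the reactant at its lowest located minimum at ωB97M-V/def2-TZVP//B3LYP-D3(BJ)/def2-SVP in the gas phase. For the step as a whole it gives a reaction energy of 7.3 kcal/mol in electronic energy between the separate, relaxed molecules of the two sides at ωB97M-V/def2-TZVP//B3LYP-D3(BJ)/def2-SVP in the gas phase.

The guesses can now be taken one by one. On the height of the climb, the blind forecast of 32.0 kcal/mol for the barrier in electronic energy above the reactant at its lowest located minimum at ωB97M-V/def2-TZVP//B3LYP-D3(BJ)/def2-SVP in the gas phase came out 7.9 kcal/mol too low. On the forming bond, the blind forecast of 2.25 Å for C11-C3 at the transition state came out 0.04 Å too long, which counts as a hit. On the breaking bond, the forecast of 1.92 Å for O4-C2 came out 0.19 Å too short. On the place of the saddle point along the path, the blind forecast that the transition state would be central holds: the saddle point is central.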